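In `C[Si](C)(C)[CH:2]=[N+:4]=[N-:3]` the diazo carbon C2 bears a trimethylsilyl group and a hydrogen and is joined to N4, which carries the terminal nitrogen N3. In `C[C:9]#[C:1]Br` the triple bond runs between C1, which bears the bromine, and C9, which bears a methyl group. Two bonds form, C2-C1 and N3-C9, and the product `C[C:9]1=[C:1](Br)[C@@H:2]([Si](C)(C)C)[N:4]=[N:3]1` is a five-membered ring in which C2 has four single bonds.

What would one expect from these structures alone? The forecaster pictured both new bonds forming in one transition state. It reasoned that the silyl group steadies the dipole and should make it somewhat reluctant. The forecaster thought that bromine makes C1 the end that suits the diazo carbon, and that the methyl group on C9 would count for little. It judged alkynes the poorer partners for such a dipole, so the climb was expected in the upper part of the usual range. For the reaction energy the forecaster argued that two new single bonds should pay well, but it thought that a ring lacking the pyrazole tautomer's stabilisation would limit the release.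

How high is the saddle point? A convention comes beforehand: the level is ωB97M-V/def2-TZVP//B3LYP-D3(BJ)/def2-SVP in the gas phase and the energies are given in electronic energy, unless something else is named; a barrier is counted from the separated molecules. For this cycloaddition the calculation finds a barrier in electronic energy above the separated molecules at ωB97M-V/def2-TZVP//B3LYP-D3(BJ)/def2-SVP in the gas phase that comes to 17.7 kcal/mol. The blind forecast of 16.0 kcal/mol for the barrier in electronic energy above the separated molecules at ωB97M-V/def2-TZVP//B3LYP-D3(BJ)/def2-SVP in the gas phase lies 1.7 kcal/mol under the calculated value and counts as a hit.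

How does the product side stand? The ring closure comes with a reaction energy in electronic energy between the separate, relaxed molecules of the two sides at ωB97M-V/def2-TZVP//B3LYP-D3(BJ)/def2-SVP in the gas phase that comes to -62.0 kcal/mol. On that quantity, the blind forecast of -42.0 kcal/mol for the reaction energy in electronic energy between the separate, relaxed molecules of the two sides at ωB97M-V/def2-TZVP//B3LYP-D3(BJ)/def2-SVP in the gas phase lies 20.0 kcal/mol over the calculated value.

From where else can the climb be counted? The two partners form a complex on their way to the saddle point, and taking it as the zero leaves a barrier in electronic energy above the complex of the two partners at ωB97M-V/def2-TZVP//B3LYP-D3(BJ)/def2-SVP in the gas phase that comes to 21.9 kcal/mol.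

What do other levels make of the same geometries? Set side by side, with the saddle point and the minima on both sides kept as optimised at B3LYP-D3(BJ)/def2-SVP, the barrier in electronic energy above the separated molecules in the gas phase comes to 12.7 kcal/mol at B3LYP-D3(BJ)/def2-SVP, 21.0 kcal/mol at B3LYP/6-31G(d), 19.7 kcal/mol at M06-2X/def2-TZVP, 17.3 kcal/mol at ωB97X-D/def2-SVP and 17.7 kcal/mol at ωB97M-V/def2-TZVP. Against the geometry's own level, in electronic energy in the gas phase, the change from B3LYP-D3(BJ)/def2-SVP to B3LYP/6-31G(d)//B3LYP-D3(BJ)/def2-SVP raises the barrier, counted from the separated molecules, by 8.2 kcal/mol. For the next functional, in electronic energy in the gas phase, the change from B3LYP-D3(BJ)/def2-SVP to M06-2X/def2-TZVP//B3LYP-D3(BJ)/def2-SVP raises the barrier, counted from the separated molecules, by 6.9 kcal/mol. And for the remaining one, in electronic energy in the gas phase, the change from B3LYP-D3(BJ)/def2-SVP to ωB97X-D/def2-SVP//B3LYP-D3(BJ)/def2-SVP raises the barrier, counted from the separated molecules, by 4.6 kcal/mol.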